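What happens along the path of `FC(F)C[C@@:1]1(F)[N:9]=[N:7]1>>FC(F)C[C:1]F.[N:9]#[N:7]`, and how high is its barrier?

Two bonds have to break, C1-N9 and C1-N7, and no new bond has to form between separate atoms. The reactant `FC(F)C[C@@:1]1(F)[N:9]=[N:7]1` is a three-membered ring of one carbon and two nitrogens. Its ring carbon is C1, and its two nitrogens are N9 and N7, which are joined to each other by a drawn double bond. Outside the ring, C1 carries one fluorine and a chain: a methylene group, then a carbon with two fluorines and one hydrogen. No bond in this chain is drawn differently on the two sides of the reaction. On the right, C1 has kept its fluorine and the chain, in `FC(F)C[C:1]F`, and has two bonds left. N9 and N7 leave as one molecule, `[N:9]#[N:7]`, and are drawn there with a triple bond between them.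

The step drawn here, read from left to right, is a loss of dinitrogen from a diazirine to a carbene.

The setting, unless another is named: electronic energy, B3LYP-D3(BJ)/def2-SVP, the gas phase, with a barrier measured from the minimum at the reactant end of the path. The bond orders are of Wiberg's kind, in the IAO basis and the charges are IAO charges.

The drawing names the bonds, and what remains open is the way the path runs between its two sides. Where does the transition state lie? The transition state comes at 34% of the stretch of the path in which the bonds change. What are the lengths and bond orders of C1-N9 and C1-N7 at that point? In the calculation, 34% of the way along the stretch of the path in which the bonds change, the electronic energy at B3LYP-D3(BJ)/def2-SVP in the gas phase lies 34.8 kcal/mol above the minimum at the reactant end of the path; C1-N9 measures 2.03 Å (bond order 0.54), C1-N7 measures 1.72 Å (0.68).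

How high is the barrier? The calculation gives a 34.8 kcal/mol barrier above the minimum at the reactant end of the path, in electronic energy at B3LYP-D3(BJ)/def2-SVP in the gas phase. The second level of theory, on the same geometry, gives a 36.1 kcal/mol barrier above the minimum at the reactant end of the path, in electronic energy at ωB97M-V/def2-TZVP//B3LYP-D3(BJ)/def2-SVP in the gas phase.

Is this transition state early or late? Early or late is judged here by the bond orders: on average the two breaking bonds have come 37% of their way at the transition state (early under 40%, late over 60%), which makes it early; the place on the way, in per cent of the stretch, is a second measure. The path has a single stage.

How long are C1-N9 and C1-N7 once the path has passed the transition state and the stretch is running out? In the calculation, 99% of the way along the stretch of the path in which the bonds change, the electronic energy at B3LYP-D3(BJ)/def2-SVP in the gas phase lies 16.9 kcal/mol above the minimum at the reactant end of the path; C1-N9 measures 2.77 Å (bond order 0.04), C1-N7 measures 2.53 Å (0.06). The path goes on beyond the point at 99% of that stretch: the energy there is still 5.2 kcal/mol above the minimum at the product end of the path. The step comes out with a reaction energy of 11.7 kcal/mol between the minima at the two ends of the path, in electronic energy at B3LYP-D3(BJ)/def2-SVP in the gas phase.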